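`COc1cccc(C[C:2]#[CH:6])c1.C[S:1][OH:3]`

The bonds to be made and broken, C6-H3, C2-S1 and O3-H3, can be picked out in the labelled reaction `COc1cccc(C[C:2]#[CH:6])c1.C[S:1][OH:3]>>COc1cccc(C[C:2](=[CH2:6])[S@@:1](C)=[O:3])c1`. The step drawn here, read from left to right, is a syn addition of a sulfenic acid to an alkyne over five centres, giving the vinyl sulfoxide. On the left stands the alkyne `[CH:6]#[C:2]Cc1cccc(OC)c1`, a benzene ring with a methoxy group and, meta to it, a methylene group that carries the alkyne through C2. C6 is the end carbon of that alkyne and bears one hydrogen. Its partner is the sulfenic acid `C[S:1][OH:3]`, where S1 holds a methyl group and O3, and O3 holds H3. On the right stands one molecule, the vinyl sulfoxide `[CH2:6]=[C:2](Cc1cccc(OC)c1)[S@@:1](C)=[O:3]`. Two bonds are new there: C6-H3 and C2-S1. O3-H3 is gone, and H3 passes from O3 to C6. C6-C2 is drawn triple on the left and double on the right. C6 now carries two hydrogens, its own and the former H3, and ends as a methylene end. C2 carries the methylene group, C6 and S1, with no hydrogen on it. S1 carries its methyl group, C2 and O3, and the sulfur-oxygen bond is drawn single on the left and double on the right. S1 is drawn as a stereocentre with one defined configuration. Electronic energies in the gas phase are used throughout; by reaction energy is meant the difference between the separate, relaxed molecules of the two sides; the geometries come from B3LYP-D3(BJ)/def2-SVP and stay the same at both levels. The reaction energy of this step is -21.2 kcal/mol at B3LYP/def2-SVP, -29.8 kcal/mol at B3LYP-D3(BJ)/def2-SVP, a shift of -8.6 kcal/mol. Over 289 counted steps of this class, shifts run from -9.7 kcal/mol to -5.6 kcal/mol in eight cases of ten, with a median of -7.2 kcal/mol; among those counted, this step lies inside that span. For a further step in this class, take 7.2 kcal/mol off the value at B3LYP/def2-SVP, and the result estimates that step's reaction energy at B3LYP-D3(BJ)/def2-SVP, give or take 2.5 kcal/mol, as far as that span reaches from the median; it is the shift's spread that the margin measures: how near either level comes to the true value is another matter. This step by the rule: -21.2 kcal/mol less 7.2 kcal/mol comes to -28.4 kcal/mol; at B3LYP-D3(BJ)/def2-SVP the calculation gives -29.8 kcal/mol; the two values lie 1.4 kcal/mol apart, inside the margin.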